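In `C[C:4]1(O)N[C:7]1(N[C:1](O)=[O:8])[OH:5]`, two carbons and one nitrogen make up a three-membered ring. C4 carries a methyl group and a hydroxyl group. C7 carries the hydroxyl oxygen O5 with its hydrogen H5, and also an exocyclic nitrogen that leads to C1, the carbon of a carboxyl group with a hydroxyl group and the double-bonded O8. The reaction as drawn is `C[C:4]1(O)N[C:7]1(N[C:1](O)=[O:8])[OH:5]>>C[C:4]1(O)N[C:7](=[O:5])N[C:1]1(O)[OH:8]`.

Two bonds form, C1-C4 and O8-H5, and two break, C4-C7 and O5-H5. C7-O5 rises to a double bond and C1-O8 drops to a single bond. The product has a five-membered ring made of C1, C4, C7 and the two nitrogens, with C7 as a carbonyl carbon between those nitrogens and two hydroxyl groups on C1. At the saddle point the reacting atoms form a ring of six atoms. The saddle point and the minima on both sides were optimised at B3LYP-D3(BJ)/def2-SVP, and each other level here is a single point on those geometries.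

How high is the barrier at the level of the geometries? What do the other levels give for this same saddle point, and how far does each differ? For the energies that follow, the level is B3LYP-D3(BJ)/def2-SVP in the gas phase and the energies are given in electronic energy, unless something else is named; a barrier is counted from the minimum at the reactant end of the path. The optimised structures give a 64.6 kcal/mol barrier in electronic energy above the minimum at the reactant end of the path at B3LYP-D3(BJ)/def2-SVP in the gas phase. A single point with the dispersion term left out gives a 66.7 kcal/mol barrier in electronic energy above the minimum at the reactant end of the path at B3LYP/def2-SVP//B3LYP-D3(BJ)/def2-SVP in the gas phase. The next single point gives a 68.9 kcal/mol barrier in electronic energy above the minimum at the reactant end of the path at M06-2X/def2-TZVP//B3LYP-D3(BJ)/def2-SVP in the gas phase. The remaining one gives a 68.8 kcal/mol barrier in electronic energy above the minimum at the reactant end of the path at ωB97M-V/def2-TZVP//B3LYP-D3(BJ)/def2-SVP in the gas phase.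

Now the reaction energies. The step from `CC1(O)NC1(O)NC(=O)O` to `CC1(O)NC(=O)NC1(O)O` has a reaction energy in electronic energy between the minima at the two ends of the path at B3LYP-D3(BJ)/def2-SVP in the gas phase that comes to -28.0 kcal/mol. The single points give a reaction energy in electronic energy between the minima at the two ends of the path at B3LYP/def2-SVP//B3LYP-D3(BJ)/def2-SVP in the gas phase that comes to -26.2 kcal/mol, then a reaction energy in electronic energy between the minima at the two ends of the path at M06-2X/def2-TZVP//B3LYP-D3(BJ)/def2-SVP in the gas phase that comes to -26.3 kcal/mol, and then a reaction energy in electronic energy between the minima at the two ends of the path at ωB97M-V/def2-TZVP//B3LYP-D3(BJ)/def2-SVP in the gas phase that comes to -28.5 kcal/mol.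

What remains is the size of each difference in the barrier. At B3LYP-D3(BJ)/def2-SVP, in electronic energy, the D3(BJ) dispersion term lowers the barrier, counted from the minimum at the reactant end of the path, by 2.0 kcal/mol. Next, going from B3LYP-D3(BJ)/def2-SVP to M06-2X/def2-TZVP//B3LYP-D3(BJ)/def2-SVP, in electronic energy in the gas phase, raises the barrier, counted from the minimum at the reactant end of the path, by 4.2 kcal/mol. Finally, going from B3LYP-D3(BJ)/def2-SVP to ωB97M-V/def2-TZVP//B3LYP-D3(BJ)/def2-SVP, in electronic energy in the gas phase, raises the barrier, counted from the minimum at the reactant end of the path, by 4.1 kcal/mol.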